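What could the forecaster see? The drawn structures, the list of changing bonds, nothing computed. I put myself in that seat. The acid is `C[C:9]#[C:8][C:5](O)=[O:1]`, the partner is `[H][H]`, and the single product is `C[CH:9]=[C:8]=[C:5](O)[OH:1]`.

I read the drawing. C9-Ha forms. O1-Hb forms. Hb-Ha breaks. In the acid, C9 and C8 share a triple bond, C8 is bonded to C5, and C5 is double-bonded to O1. In the product the carbon chain has two adjoining double bonds, C5-O1 is a single bond, and O1 holds a hydrogen. The reacting atoms make a ring of six atoms at the transition state.

Now the forecast. The forecaster reasoned that a cyclic arrangement of the reacting atoms would help. It thought that dihydrogen gives and takes electrons very poorly, so the barrier should stay large all the same. The methyl group was expected to steady a little positive character at C9 as a hydride-like Ha arrives. The hydroxyl group on C5 was expected to make O1 a slightly better taker of a proton-like Hb. The forecaster judged that neither group would change much, and it guessed a barrier like those of other thermal additions of this kind to conjugated systems.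

For the geometry, the forecaster argued that hydrogenating an alkyne should release energy, and that the unusual product should give part of it back. The saddle point was therefore expected to be not very late. The forecaster thought that so strong a bond as Hb-Ha would have to stretch a good deal before new bonds form. It expected O1-Hb to be still long there. From a stretched breaking bond and unfinished forming bonds the forecaster concluded that the transition state would be central.

I commit to that and turn to the calculation.

The energies are electronic energies at B3LYP-D3/TZVP in the gas phase, each side as the set optimised it, each molecule on its own: the energies and the saddle point come from the RGD1 data set, which assigned the saddle point to this reaction with a trained classifier and reports no path followed from it at a DFT level. Ours are the bond orders (Wiberg, IAO basis) and the IAO charges, at B3LYP-D3(BJ)/def2-SVP on the set's geometries.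

I take the breaking bond at once. The optimised saddle point has Hb-Ha at 0.95 Å at the transition state. On that stretch, the forecast of 1.05 Å for Hb-Ha came out 0.10 Å too long, which counts as a hit.

Next the oxygen side. I find O1-Hb at 1.34 Å. The forecast of 1.30 Å for O1-Hb came out 0.04 Å too short, which counts as a hit. The carbon side completes the ring, with C9-Ha at 1.49 Å.

Lengths are one view; bond orders are the other. For the two new bonds: the bond order of C9-Ha at the transition state, 0.38, and that of O1-Hb, 0.36, are about the same. The bond between the two hydrogens keeps a bond order of 0.46 for Hb-Ha at the transition state. The skeleton shows a bond order of 2.24 for C9-C8, a bond order of 1.11 for C5-C8 and a bond order of 1.52 for C5-O1.

How far has each bond come? In shares of change: C9-Ha stands at 42% of its change in bond order, and O1-Hb stands at 42% of its change in bond order. For the breaking bond, Hb-Ha stands at 54% of its change in bond order. As a mean, the three forming and breaking bonds have made 46% of their change in bond order on average. Now the look of the saddle point: the blind forecast that the transition state would be central holds: the saddle point is central.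

Energies remain. Between the two sides the computed result is a -4.1 kcal/mol reaction energy. The way back has a reverse barrier of 48.2 kcal/mol above the product. The forward climb comes out as a 44.2 kcal/mol barrier above the separate reactants. Here the blind forecast of 46.0 kcal/mol for the barrier came out 1.8 kcal/mol too high, which counts as a hit.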